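Bonds to make, from `CC(C)(C)[N+:7](=[CH2:5])[O-:6]` and `COC[C:2]#[CH:1]`: the methylene carbon C5 and the oxygen O6 each need a new bond to one of the alkyne carbons, C1 or C2. Nothing is drawn as breaking. C5-N7 drops to a single bond, and the triple bond C2-C1 ends up as a double bond. N7 starts with a formal plus charge and O6 with a formal minus, and both are neutral in the product. N7 keeps its tert-butyl group throughout.

The alkyne has two different ends: C2 carries the methoxymethyl group, C1 carries a hydrogen. That gives a fork with two pairings.

Pairing one is `CC(C)(C)[N+:7](=[CH2:5])[O-:6].COC[C:2]#[CH:1]>>COC[C:2]1=[CH:1][O:6][N:7](C(C)(C)C)[CH2:5]1`, the substituted carbon at carbon path: C5-C2 forms and O6-C1 forms, and the product is `COCC1=CON(C(C)(C)C)C1`. There the methylene carbon ends up bonded to the carbon with the side chain, and the oxygen to the carbon with the hydrogen. Pairing two is `CC(C)(C)[N+:7](=[CH2:5])[O-:6].COC[C:2]#[CH:1]>>COC[C:2]1=[CH:1][CH2:5][N:7](C(C)(C)C)[O:6]1`, the substituted carbon at oxygen path: C5-C1 forms and O6-C2 forms, and the product is `COC[C:2]1=[CH:1][CH2:5][N:7](C(C)(C)C)[O:6]1`. Each product holds a five-membered ring with N7, O6, C5, C1 and C2 in it. The two rings differ in whether the side-chain carbon is bonded to O6 or to C5.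

Open questions for later me: how far has each new bond come at its transition state? How high is each barrier, counted from the separated molecules? How is charge spread over C5, O6, C1 and C2 at the two transition states? Do the two products differ in energy?

Now the walk to the transition states. On each path the reacting atoms form a ring of five atoms there. By bond order is meant the Wiberg bond order in the IAO basis, by charge the IAO charge, at B3LYP-D3(BJ)/def2-SVP. Take the substituted carbon at carbon path: C5-C2 has covered 35% of the way to its product bond order at the transition state of the substituted carbon at carbon path, and O6-C1 has covered 31% of the way to its product bond order. Then the substituted carbon at oxygen path: C5-C1 has covered 37% of the way to its product bond order at the transition state of the substituted carbon at oxygen path, and O6-C2 has covered 26% of the way to its product bond order.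

With both saddle points described, the height of each comes next. Here the level is ωB97M-V/def2-TZVP//B3LYP-D3(BJ)/def2-SVP in the gas phase, energies are told in electronic energy and a barrier is measured from the separated molecules, save where something else is named. In the calculation, from the substituted carbon at oxygen path to the substituted carbon at carbon path the barrier in electronic energy above the separated molecules at ωB97M-V/def2-TZVP//B3LYP-D3(BJ)/def2-SVP in the gas phase goes up by 1.4 kcal/mol, from 10.8 kcal/mol to 12.2 kcal/mol. For the fork, the substituted carbon at oxygen path is favoured over the substituted carbon at carbon path, of the paths computed.

Next, what separates the two transition states, one question at a time. Are the two new bonds in step on the carbon-at-carbon pairing? At the transition state of the substituted carbon at carbon path, C5-C2 and O6-C1 are about equally far along. How far along the reaction do the saddle points sit? The transition state is early in both paths.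

Charge now, atom by atom. At C5, which bonds to a different alkyne carbon on each path, the charge on C5 at the transition state of the substituted carbon at oxygen path, -0.18 e, and that at the transition state of the substituted carbon at carbon path, -0.18 e, are about the same. At O6, the computed values are a charge of -0.45 e on O6 at the transition state of the substituted carbon at oxygen path and a charge of -0.43 e on O6 at the transition state of the substituted carbon at carbon path. On the alkyne carbons, the calculation has a charge of -0.27 e on C1 at the transition state of the substituted carbon at oxygen path next to a charge of 0.01 e on C2. The other pairing shows a charge of -0.12 e on C2 at the transition state of the substituted carbon at carbon path and a charge of -0.15 e on C1.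

Do the products differ? The reaction energy in electronic energy between the separate, relaxed molecules of the two sides at ωB97M-V/def2-TZVP//B3LYP-D3(BJ)/def2-SVP in the gas phase on the substituted carbon at oxygen path, -51.4 kcal/mol, and that on the substituted carbon at carbon path, -51.3 kcal/mol, are about the same.

Finally, a second look at the barriers, to set beside the gap: the barrier in electronic energy above the separated molecules at B3LYP-D3(BJ)/def2-SVP in the gas phase on the substituted carbon at oxygen path, 5.8 kcal/mol, and that on the substituted carbon at carbon path, 6.6 kcal/mol, are about the same.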